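`C[C@@H]1[C@@H](C)[C@H:3]2[CH:2]=[CH:7][C@@H:5]1[C:1](=O)[O:4]2>>O=[C:1]=[O:4].C[C@@H]1[C@@H](C)[CH:3]=[CH:2][CH:7]=[CH:5]1`

`C[C@@H]1[C@@H](S(C)(=O)=O)[C@H:3]2[CH:2]=[CH:7][C@@H:5]1[C:1](=O)[O:4]2>>O=[C:1]=[O:4].C[C@@H]1[C@@H](S(C)(=O)=O)[CH:3]=[CH:2][CH:7]=[CH:5]1`

One class holds both reactions shown: taken from left to right as drawn, either one is a retro-Diels-Alder loss of carbon dioxide from the bicyclic adduct of a 2-pyrone and an alkene.

The methyl member and the methylsulfonyl member both hold on the left-hand side one bicyclic skeleton: bridgehead carbons C3 and C5 are joined by three two-atom bridges, namely the alkene unit C7-C2, the ester unit O4-C1 with its carbonyl oxygen on C1, and a pair of saturated ring carbons. The saturated carbon bonded to C5 carries a methyl group in both members. The right-hand side of each reaction holds two molecules: carbon dioxide, made of C1, O4 and the carbonyl oxygen, and a six-membered carbon ring of C3, C2, C7, C5 and the two saturated carbons. Two single bonds are gone, C5-C1 and C3-O4. C7-C2 drops to a single bond. C5-C7 and C2-C3 each rise to a double bond, and O4-C1 rises to a double bond in carbon dioxide. The one changed group stands on the saturated carbon bonded to C3: a methyl group in the methyl member, a methylsulfonyl group in the methylsulfonyl member. On the left-hand side that carbon is next to C3, a bridgehead; on the right-hand side it is next to C3, an end of the new C2-C3 double bond.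

Lower means more negative or less positive, and a lower member is named only where the two differ by more than 1.0 kcal/mol; the four numbers rest on the structures optimised in the gas phase; the four reaction energies are electronic energies, computed at B3LYP-D3(BJ)/def2-SVP; a reaction energy is, for both members, the difference between the separate, relaxed molecules of the two sides, left-hand side subtracted from right-hand side.

Taken in the gas phase, the reaction energy is -2.0 kcal/mol in the methyl member's case and -6.4 kcal/mol in the methylsulfonyl member's; the difference comes to 4.4 kcal/mol, and the lower value belongs to the methylsulfonyl member.

The reaction energies in a conductor-like polarizable continuum model of acetonitrile are 1.8 kcal/mol (the methyl member) and -2.8 kcal/mol (the methylsulfonyl member): the methylsulfonyl member is lower in reaction energy by 4.6 kcal/mol.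

Subtracting the methyl member's reaction energy from the methylsulfonyl member's gives the energy of a formal exchange: the methylsulfonyl member's reaction forwards, the methyl member's backwards.

The shifts from the gas phase to the conductor-like model of acetonitrile are +3.8 kcal/mol (the methyl member) and +3.6 kcal/mol (the methylsulfonyl member): the difference goes from -4.4 kcal/mol to -4.6 kcal/mol, a change of 0.2 kcal/mol.

Within the class (107 counted pairs from 109 reactions), this change of medium shifts a reaction energy by 3.6 kcal/mol and the difference within a pair by 0.5 kcal/mol, median sizes; in eight pairs out of ten the difference changes by at most 0.9 kcal/mol; a lower member can be named in the gas phase in 50 pairs: in the conductor-like model of acetonitrile the same member is lower in 41, the other in none, and the call is too close in 9; the pairs counted for the class include this pair.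

On a further pair from this class, carry the difference in the gas phase over unchanged; eight times out of ten the difference in the conductor-like model of acetonitrile lies within 0.9 kcal/mol of that; the lower member stays the lower in 41 of 50 pairs that can be ranked; for a single reaction energy the median shift is 3.6 kcal/mol: at least twice a difference's 0.5 kcal/mol; whether the continuum model is right in itself, these counts do not say.

In this pair the difference changes by 0.2 kcal/mol, within the rule's 0.9 kcal/mol; the methylsulfonyl member stays the lower member, in the gas phase and in the conductor-like model of acetonitrile.

How often such an estimate holds was counted on some computed cases of the class; for further cases it may hold less often.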